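Start at the reactant end of the path, before any bond has started to change, with the reaction as drawn: `COc1ccc([C:3]2=[C:7](C(F)(F)F)[CH2:4][C:5](=[O:1])[CH2:2]2)cc1>>COc1ccc([C:3]([C:7](C(F)(F)F)=[CH2:4])=[CH2:2])cc1.[C-:5]#[O+:1]`. The step drawn here, read from left to right, is a cheletropic loss of carbon monoxide from a cyclic ketone to a diene.

The left side is one molecule, `COc1ccc([C:3]2=[C:7](C(F)(F)F)[CH2:4][C:5](=[O:1])[CH2:2]2)cc1`, a ketone in a five-membered ring that also holds one carbon-carbon double bond. I walk round the ring by its labels. C3 is double-bonded to C7, C7 is joined to the methylene carbon C4, C4 to the carbonyl carbon C5, C5 to the methylene carbon C2, and C2 is joined back to C3. The carbonyl oxygen O1 sits on C5. So the ketone carbon stands between two methylene groups, and each of those has a carbon of the ring double bond as its other neighbour.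

The two ends of that double bond carry different groups. C3 bears a para-methoxyphenyl group, attached directly through a carbon of the benzene ring. C7 bears a trifluoromethyl group. C2 and C4 each bear two hydrogens and no other group, and C5 bears nothing beyond O1 and its two ring neighbours. C2 therefore has the aryl-bearing carbon next to it, while C4 has the carbon with the trifluoromethyl group next to it, and the two ring bonds at the ketone carbon stand in different surroundings as drawn.

Now the changes. Two bonds break: C4-C5 is lost and C2-C5 is lost, in the same step, and no bond forms between atoms that were apart. The carbonyl unit leaves as carbon monoxide, `[C-:5]#[O+:1]`, with C5-O1 going from the double bond of the ketone to the triple bond drawn for that molecule. What remains is an open chain of four carbons, running C2, C3, C7, C4. C3-C2 rises to a double bond, C4-C7 rises to a double bond, and C7-C3 drops to a single bond. The diene `[CH2:2]=[C:3]([C:7](=[CH2:4])C(F)(F)F)c1ccc(OC)cc1` has methylene ends at C2 and C4. The aryl group stays on C3 and the trifluoromethyl group stays on C7, and these two are now the inner carbons of the chain. One molecule goes in and two come out.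

How far a bond has come means the share that it has made of its change in Wiberg bond order between the path's two ends; energies are electronic, at B3LYP-D3(BJ)/def2-SVP, in the gas phase, counted from the minimum at the reactant end of the path. The step has a barrier of 56.3 kcal/mol and a reaction energy of +30.2 kcal/mol. The saddle point has C4-C5 at 2.13 Å (bond order 0.40) and C2-C5 at 2.12 Å (bond order 0.40). At the saddle point the two breaking bonds have come 59% of their way on the mean; its class, 241 steps computed alike, has a median of 58%, with eight of ten from 57% to 60%: this step lies at the upper edge of that span. These steps split at their median reaction energy, +29.5 kcal/mol: the less uphill half has its saddle points at a median of 58%, the other half at 58%: in this class the two halves do not part clearly; this step is of the more uphill half. Beside two other classes computed alike, from the most downhill on, each with its median reaction energy and the median of how far the bonds have come at its saddle points: 50 steps of the kind a diimide reduction of an alkyne: -90.0 kcal/mol, 14%; 116 steps of the kind an intramolecular Diels-Alder reaction: -36.0 kcal/mol, 35%; this step's own class, 241 steps: +29.5 kcal/mol, 58%. B3LYP-D3(BJ)/def2-SVP puts this step's reaction energy too high: on the same geometries ωB97M-V/def2-TZVP gives +25.1 kcal/mol. At ωB97M-V/def2-TZVP the median reaction energy for this step's class would be about +26 kcal/mol in place of +29.5 kcal/mol.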